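`C/[CH:9]=[CH:3]/[CH:8]=[CH2:7].Fc1cc(F)cc([CH:6]=[O:4])c1`

One position varies: C9, the end of the diene chain that carries a substituent. Four groups are tried on it: methyl, acetyl, fluoro and methylthio. The partner stays the same in all four, the aldehyde `O=Cc1cc(F)cc(F)c1`. I write out the methyl member in full: `C/[CH:9]=[CH:3]/[CH:8]=[CH2:7].Fc1cc(F)cc([CH:6]=[O:4])c1>>C[C@H:9]1[CH:3]=[CH:8][CH2:7][O:4][C@H:6]1c1cc(F)cc(F)c1`.

I read the bonds off that drawing. C9-C6 forms. C7-O4 forms. The diene termini C9 and C7 end up joined through the aldehyde carbon C6 and its oxygen O4, so a ring closes. I count it: C9, C3, C8, C7, O4, C6, six atoms. C6-O4 drops to a single bond. C3-C8 rises to a double bond. C9-C3 and C8-C7 each drop to a single bond. The other three members carry the same labels on the same reacting atoms.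

Now the differences. The other dienes are `[CH2:7]=[CH:8]/[CH:3]=[CH:9]/C(C)=O` for acetyl, `[CH2:7]=[CH:8]/[CH:3]=[CH:9]/F` for fluoro and `[CH2:7]=[CH:8]/[CH:3]=[CH:9]/SC` for methylthio. Each group sits directly on C9, the reacting carbon that takes up the new bond to C6. In methyl and acetyl, the atom attached to C9 is carbon, and in acetyl that carbon bears a doubly bonded oxygen. In fluoro and methylthio, the attached atom is a heteroatom: fluorine in one, sulfur in the other. I sort them that way, two and two.

How high is each barrier? What changes along with it? I take one quantity at a time.

I need the convention for the energies: energies are given in electronic energy at ωB97M-V/def2-TZVP//B3LYP-D3(BJ)/def2-SVP in the gas phase and a barrier is counted from the separated molecules, unless something else is named. Each member's transition state is the endo one; the exo paths are not compared here. I start with the two groups attached through carbon. In the calculation, the barrier in electronic energy above the separated molecules at ωB97M-V/def2-TZVP//B3LYP-D3(BJ)/def2-SVP in the gas phase for the acetyl member, 22.9 kcal/mol, is lower than that for the methyl member, 24.1 kcal/mol. Then I turn to the two groups attached through a heteroatom. Here the computed result is that the barrier in electronic energy above the separated molecules at ωB97M-V/def2-TZVP//B3LYP-D3(BJ)/def2-SVP in the gas phase for the fluoro member, 24.5 kcal/mol, is higher than that for the methylthio member, 23.3 kcal/mol. The series spans a range of 1.6 kcal/mol between the lowest and the highest value of the barrier in electronic energy above the separated molecules at ωB97M-V/def2-TZVP//B3LYP-D3(BJ)/def2-SVP in the gas phase in the series.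

Does the reaction energy go along with the barrier? In the calculation, in rising order of the reaction energy in electronic energy between the separate, relaxed molecules of the two sides at ωB97M-V/def2-TZVP//B3LYP-D3(BJ)/def2-SVP in the gas phase: the fluoro member, -24.9 kcal/mol, and the methyl member, -24.5 kcal/mol, about the same; the acetyl member, -22.3 kcal/mol, and the methylthio member, -21.9 kcal/mol, about the same. Among the four members, in every pair that differs in both, the lower barrier in electronic energy above the separated molecules at ωB97M-V/def2-TZVP//B3LYP-D3(BJ)/def2-SVP in the gas phase goes with the higher reaction energy between the separate, relaxed molecules of the two sides.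

I turn to the transition state, with one convention in place: bond orders are Wiberg bond orders in the IAO basis and charges are IAO charges, at B3LYP-D3(BJ)/def2-SVP. Where does the saddle point sit on the path? The transition state is central in all four members.

Does the C9-C6 distance at the transition state go along with the barrier? Across the optimised structures, in rising order of the length of C9-C6 at the transition state: the fluoro member, 2.09 Å, and the methyl member, 2.12 Å, about the same; the acetyl member, 2.21 Å; the methylthio member, 2.32 Å. Among the four members, in every pair that differs in both, the lower barrier in electronic energy above the separated molecules at ωB97M-V/def2-TZVP//B3LYP-D3(BJ)/def2-SVP in the gas phase goes with the longer C9-C6 distance at the transition state.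

Now the other new bond, C7-O4. Across those structures, in rising order of the length of C7-O4 at the transition state: the methylthio member, 1.79 Å; the acetyl member, 1.84 Å; the methyl member, 1.92 Å, and the fluoro member, 1.94 Å, about the same. Which of the two new bonds has come further? C7-O4 is further along than C9-C6 at the transition state of the methylthio member. C7-O4 and C9-C6 are about equally far along at the transition state of the methyl member, and at the transition state of the fluoro member, C7-O4 and C9-C6 are about equally far along.

I go back to the atom that carries the group. Does the charge on C9 go along with the barrier? In the computed structures, in rising order of the charge on C9 at the transition state: the methylthio member, -0.28 e; the acetyl member, -0.21 e; the methyl member, -0.12 e; the fluoro member, 0.14 e. Among the four members, in every pair that differs in both, the lower barrier in electronic energy above the separated molecules at ωB97M-V/def2-TZVP//B3LYP-D3(BJ)/def2-SVP in the gas phase goes with the more negative charge on C9 at the transition state.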